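`C1CCC([C:4]([CH:5]=[C:8]=[O:9])=[O:6])C1.C[C:10]#[CH:7]`

Study notes, starting from the drawing. A cyclopentyl group sits on C4, the ketone carbon that carries O6; a hydrogen sits on C5 right next to it and another on C7; a methyl group sits on C10: `C1CCC([C:4]([CH:5]=[C:8]=[O:9])=[O:6])C1.C[C:10]#[CH:7]>>C[c:10]1[c:8](=[O:9])[cH:5][c:4](C2CCCC2)[o:6][cH:7]1`.

As drawn, from left to right, this step is a [4+2] cycloaddition of an alpha-oxoketene with an alkyne to a 4H-pyran-4-one.

The oxoketene is `C1CCC([C:4]([CH:5]=[C:8]=[O:9])=[O:6])C1`. Reading along its chain: O6 is double-bonded to C4, C4 is single-bonded to C5, C5 is double-bonded to C8, and C8 is double-bonded to O9. So C8 is the ketene carbon between C5 and O9, with two double bonds and no hydrogen, and C5 is the ketene carbon tied to the ketone carbon. The cyclopentyl group is a five-membered carbon ring attached to C4 through one of its ring carbons, and none of its bonds is among those that change.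

The alkyne is propyne, `C[C:10]#[CH:7]`: C10 and C7 are joined by a triple bond, C10 bears the methyl group and C7 bears the terminal hydrogen.

Two bonds form, both between the two molecules. O6-C7 forms, joining the ketone oxygen to the hydrogen-bearing alkyne carbon. C8-C10 forms, joining the ketene carbon to the methyl-bearing alkyne carbon. No bond breaks as drawn. Within the oxoketene, O6-C4 drops to a single bond, C4-C5 rises to a double bond and C5-C8 drops to a single bond. Within the alkyne, the triple bond C7-C10 becomes a double bond.

New in `C[c:10]1[cH:7][o:6][c:4](C2CCCC2)[cH:5][c:8]1=[O:9]` is a six-membered ring with O6 as the ring oxygen between C4 and C7, and with O9 as the carbonyl oxygen on C8, next to the methyl-bearing C10.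

Both barriers count from the separated molecules, at B3LYP-D3(BJ)/def2-SVP in the gas phase, with geometries and harmonic frequencies of that level; in this class two molecules meet at the saddle point.

Zero-point energy is what a molecule's vibrations keep at absolute zero; a barrier takes in its change from starting point to saddle point.

A correction of +1.3 kcal/mol leads from 18.1 kcal/mol in electronic energy to 19.4 kcal/mol with zero-point energy.

239 reactions counted for the class: a median correction of +1.0 kcal/mol, four in five between +0.7 kcal/mol and +1.3 kcal/mol.

A margin of 0.3 kcal/mol around the electronic barrier plus 1.0 kcal/mol took in at least four in five of these reactions: keep it for a further reaction.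

This reaction's own sum, 19.1 kcal/mol, misses the computed 19.4 kcal/mol by 0.3 kcal/mol: inside the margin. B3LYP-D3(BJ)/def2-SVP puts this step's electronic barrier too low: on the same geometries ωB97M-V/def2-TZVP gives 25.8 kcal/mol.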